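What can be read off the drawings before any number is known? The methyl member is `[H]/N=[C:9](/[NH2:7])[CH2:6][C:8](C)=[CH2:4]`, the formyl member `[H]/N=[C:9](/[NH2:7])[CH2:6][C:8](C=O)=[CH2:4]`. In both, N7 carries H7 and is bonded to C9, C9 to the methylene C6, C6 to C8, and C8 is doubly bonded to the methylene end C4. Between reactant and products C4-H7 forms, while the bond of N7 to H7 breaks and C6-C9 breaks; the reacting atoms form a ring of six at the transition state. The products are `N=C=N` in both cases, with `[CH2:6]=[C:8](C)[CH3:4]` or `[CH2:6]=[C:8]([CH3:4])C=O` beside it. The one thing changed is the group on C8. C8 itself neither takes up nor gives up a bond to a new partner. It stands between C4 and C6, next to both atoms that do.

What would one make of that exchange from the structures alone? The forecaster reasoned that the methyl group should do little and could serve as the reference. It thought that the formyl group would stay conjugated with a double bond on both sides, so that conjugation alone would decide nothing. The forecaster argued that the three-carbon unit would gather electrons at its ends in the transition state, and, probably mistakenly, that a carbonyl on the middle carbon should accommodate them (a group there can pull inductively, but cannot take up charge from the ends by resonance). It expected a weak contact of the carbonyl oxygen with the amidine hydrogen in the reactant to offset part of this. The forecaster concluded that the formyl member would have the lower barrier by a small margin.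

Before any energy is named, its convention has to be known: energies are given in electronic energy at B3LYP-D3/TZVP in the gas phase, unless something else is named, and a barrier is counted from the reactant as the data set optimised it on its own. The energies are the RGD1 data set's own, at B3LYP-D3/TZVP; the set assigned each saddle point to its reaction with a trained classifier and reports no path followed from any of them at a DFT level; bond orders and charges are ours, at B3LYP-D3(BJ)/def2-SVP on the data set's geometries. On which member has which barrier: the blind forecast that the formyl member would have the lower barrier does not hold: the barrier in electronic energy at B3LYP-D3/TZVP in the gas phase (above the reactant as the data set optimised it on its own) for the methyl member, 55.2 kcal/mol, is lower than that for the formyl member, 60.9 kcal/mol. In the calculation, the barrier in electronic energy at B3LYP-D3/TZVP in the gas phase (above the reactant as the data set optimised it on its own) of the formyl member lies 5.7 kcal/mol above that of the methyl member. As to the size of the gap, the blind forecast of 2.5 kcal/mol for the gap by which the formyl member would lie below the other, both barriers taken in electronic energy at B3LYP-D3/TZVP in the gas phase (above the reactant as the data set optimised it on its own), came out 8.2 kcal/mol too large.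

Where does each step come out in energy? The computed answer is that the reaction energy in electronic energy at B3LYP-D3/TZVP in the gas phase (between the molecules of the two sides, each as the data set optimised it on its own) for the methyl member, 17.9 kcal/mol, is lower than that for the formyl member, 19.1 kcal/mol.

Next, what does each saddle point look like? The group stands beside C4, and the bond to ask about there is C4-H7: C4-H7 at the transition state of the formyl member, 1.33 Å, is longer than that bond at the transition state of the methyl member, 1.25 Å. The same hydrogen is bonded to N7 in the reactant, and here N7-H7 at the transition state of the formyl member, 1.37 Å, is shorter than H7-N7 at the transition state of the methyl member, 1.51 Å. On the other side of C8 lies C6, whose bond to C9 breaks: C6-C9 at the transition state of the methyl member, 1.93 Å, is shorter than that bond at the transition state of the formyl member, 2.10 Å.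

Lengths alone do not tell what share of its change a bond has made, and for that one more convention is needed: the charges are IAO charges and the bond orders are of Wiberg's kind, in the IAO basis, at B3LYP-D3(BJ)/def2-SVP on the data set's geometries. For the two breaking bonds, at the transition state of the methyl member, H7-N7 is further along than C6-C9, whereas at the transition state of the formyl member, C6-C9 and N7-H7 are about equally far along. On position, the transition state is central in both members.

Which reacting atoms differ in charge? For the nitrogen, the charge on N7 at the transition state of the methyl member, -0.52 e, is more negative than that at the transition state of the formyl member, -0.46 e. For the rest, the two members are about the same in the charge on H7, the charge on C9, the charge on C6 and the charge on C4, all at the transition state.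

Which distance at the transition state goes with the barrier in this pair?

In this pair the lower barrier in electronic energy at B3LYP-D3/TZVP in the gas phase goes with the shorter C4-H7 distance at the transition state.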